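`C[CH:8]=[O:5].C[C:3](C)([NH2:6])[CH3:9]`

The carbonyl carbon C8 carries a methyl group and a hydrogen and is doubly bonded to O5. In the partner, C3 holds two methyl groups, the amino nitrogen N6 and the methyl carbon C9, and H9 sits on C9. The reaction as drawn is `C[CH:8]=[O:5].C[C:3](C)([NH2:6])[CH3:9]>>C[C:3](C)=[CH2:9].C[CH:8]([OH:5])[NH2:6]`.

What must change can be read from the two sides. N6-C8 forms and H9-O5 forms, while C9-H9 breaks and C3-N6 breaks. C8-O5 drops to a single bond and C3-C9 rises to a double bond. At the saddle point the reacting atoms form a ring of six atoms: C3, N6, C8, O5, H9 and C9.

How high is that saddle point, and how far does the number differ from level to level? The saddle point and the minima on both sides were optimised at B3LYP-D3(BJ)/def2-SVP, and each further level is a single point on those geometries. For what comes next, the level is B3LYP-D3(BJ)/def2-SVP in the gas phase and the energies are given in electronic energy, unless something else is named; a barrier is counted from the separated molecules.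

What does each further level do to the barrier? One of them keeps the basis set of the optimisation. In the calculation, set against B3LYP-D3(BJ)/def2-SVP, B3LYP/def2-SVP//B3LYP-D3(BJ)/def2-SVP raises the barrier, counted from the separated molecules, by 6.6 kcal/mol, both in electronic energy in the gas phase. The remaining two levels share a basis set, a different one from that of the optimisation. With the one of them, set against B3LYP-D3(BJ)/def2-SVP, M06-2X/def2-TZVP//B3LYP-D3(BJ)/def2-SVP raises the barrier, counted from the separated molecules, by 3.5 kcal/mol, both in electronic energy in the gas phase. And with the other, set against B3LYP-D3(BJ)/def2-SVP, ωB97M-V/def2-TZVP//B3LYP-D3(BJ)/def2-SVP raises the barrier, counted from the separated molecules, by 4.8 kcal/mol, both in electronic energy in the gas phase.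

What, then, are the barriers themselves? As computed, the barrier in electronic energy above the separated molecules in the gas phase, always with the saddle point and the minima on both sides as optimised at B3LYP-D3(BJ)/def2-SVP, comes to 44.2 kcal/mol at B3LYP-D3(BJ)/def2-SVP, 50.8 kcal/mol at B3LYP/def2-SVP, 47.7 kcal/mol at M06-2X/def2-TZVP and 49.0 kcal/mol at ωB97M-V/def2-TZVP.

One question remains: what lies between the two sides of the step at each of these levels? The step carries a reaction energy of 8.7 kcal/mol in electronic energy between the separate, relaxed molecules of the two sides at B3LYP-D3(BJ)/def2-SVP in the gas phase, and beside it stands a reaction energy of 7.5 kcal/mol in electronic energy between the separate, relaxed molecules of the two sides at B3LYP/def2-SVP//B3LYP-D3(BJ)/def2-SVP in the gas phase. The remaining two levels give a reaction energy of 5.8 kcal/mol in electronic energy between the separate, relaxed molecules of the two sides at M06-2X/def2-TZVP//B3LYP-D3(BJ)/def2-SVP in the gas phase and a reaction energy of 7.5 kcal/mol in electronic energy between the separate, relaxed molecules of the two sides at ωB97M-V/def2-TZVP//B3LYP-D3(BJ)/def2-SVP in the gas phase.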